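A: Here is the gold alkyne complex and the ring it forms. `[Au+:5]<-1(<-[P:2](c2ccccc2)(c2ccccc2)c2ccccc2)<-[C:1](c2cc(ccc2[NH2:3])CNC(=O)c2c(SC)cccn2)#[C:4]1C>>[Au:5](<-[P:2](c1ccccc1)(c1ccccc1)c1ccccc1)[C:1]1=[C:4]([NH2+:3]c2c1cc(CNC(=O)c1ncccc1SC)cc2)C`

B: Walk it with me from the pyridine ring, which carries a methylthio group and, beside its ring nitrogen, an amide. That amide leads through a methylene to an aniline ring, with the methylene para to the amine N3. Next to the ring carbon bearing N3, another ring carbon bears C1, which is triple-bonded to C4, and C4 ends in a methyl. Au5 sits side-on over C1 and C4. At the start Au5 bears triphenylphosphine. The system is a singly charged cation, taken without a counterion.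

A: Behind the energies and structures stands OrbMol v2 (a neural network potential).

B: Which step is this?

A: The step is the attack of an ortho heteroatom on an aryl alkyne bound to gold.

B: Which bonds change?

A: By the drawing, C4-N3 forms while Au5-C4 breaks. The new ring is five-membered and holds C1, C4, N3 and two aryl carbons. This is a single step of the cycle, from a complex treated as already formed.

B: Now the forecast.

B: The forecaster had the structures, the type of step, the method and a remark on the start, and no number. The forecaster took the phosphine-held cationic gold for a soft, moderately electrophilic fragment that activated the alkyne well but mildly. It saw the metal having to slip toward C1 as N3 attacked C4, a motion running somewhat against the polarisation, for the electron-rich aryl ring favoured positive charge at C1, and the methyl on C4 compensated only in part while adding some crowding. It also found the five-membered closure awkward, with the alkyne forced to bend, and settled on a moderate barrier. In the gas phase, it reasoned, charge moved onto a new ammonium nitrogen with nothing around to stabilise it, and the aniline lost its conjugation with the ring, costs that offset much of the gain from the new carbon-nitrogen and gold-vinyl bonds and left the step mildly downhill. The distant amide and pyridine arm, it thought, mattered little. It pictured the saddle as central to slightly late.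

A: OrbMol v2 imitates ωB97M-V/def2-TZVPD, and a small network trained at this level on like steps corrected its electronic energies.

B: What is the zero?

A: Barriers are counted from the starting form, as gas-phase electronic energy, unless noted. The calculation found a climb of 12.8 kcal/mol in electronic energy to the saddle point. One starting conformer underlies the barrier. The guess for the barrier in electronic energy, 16.0 kcal/mol, proved 3.2 kcal/mol too high. The step ends 7.0 kcal/mol below its start in electronic energy. On end minus start in electronic energy the forecaster gave -5.0 kcal/mol, which is 2.0 kcal/mol too high. The electronic energies hold no zero-point energy. The product form faces a return barrier of 19.8 kcal/mol in electronic energy.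

B: And in free energy?

A: The step needs a free energy barrier of 12.9 kcal/mol at 298 K and one atmosphere (low modes treated after Grimme). In free energy at 298 K the end lies at -2.6 kcal/mol against the start. The correction enters the electronic energy only, and the thermal terms are the potential's own.

B: What does the metal do?

A: Au5-C1 goes from 2.29 Å in the reactant form to 2.11 Å in the transition structure and to 2.07 Å in the product form. The angle Au5-C1-C4 runs from 73° in the reactant form to 109° at the saddle point and to 131° in the product form. Au5-P2 is 2.31 Å in the reactant form, 2.30 Å at the transition state and 2.31 Å in the product form. At the transition state the angle P2-Au5-C1 is 174°, in the product form 175°.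

B: And the alkyne?

A: C1-C4 passes from 1.23 Å through 1.26 Å at the transition state to 1.33 Å.

B: And the saddle?

A: C4-N3 goes from 2.33 Å at the transition state to 1.52 Å in the product form. For C4-N3 at the saddle the forecast came to 1.95 Å, 0.38 Å too short. Au5-C4 passes from 2.27 Å through 2.78 Å in the transition state to 3.10 Å. The guess for Au5-C4 in the transition structure, 2.75 Å, was 0.03 Å too short.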